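How high is the barrier of this step, and what should I allow for on a next step of its kind?

Start with the drawing: `C[S@@:4](=O)[O:1][CH2:6][C:8](Oc1ccccc1)=[CH2:9]>>C[S:4](=O)([CH2:9][C:8](Oc1ccccc1)=[CH2:6])=[O:1]`. On the left, S4 carries a methyl group, a doubly bonded oxygen and O1, and O1 is tied to the methylene carbon C6. C6 stands on C8, which carries a phenoxy group and a double bond to the methylene end C9. As drawn, from left to right, this step is a [2,3] rearrangement of an allyl sulfinate to an allyl sulfone.

The reacting atoms run in a chain from S4 through O1, C6 and C8 to C9. The C6-O1 bond breaks, and C9-S4 is the new bond. C9-C8 drops to a single bond, and C8-C6 rises to a double bond. O1-S4 rises to a double bond as well. At the saddle point the reacting atoms form a ring of five atoms. In the product S4 bears a methyl group, two doubly bonded oxygens and C9, and C6 is a methylene end.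

The geometries come from B3LYP-D3(BJ)/def2-SVP; the barriers, electronic energies in the gas phase, count from the reactant at its lowest located minimum. 41.8 kcal/mol at M06-2X/def2-TZVP, 40.6 kcal/mol at ωB97M-V/def2-TZVP: this step's barrier moves by -1.2 kcal/mol between the two. The 98 steps of its class computed alike show -1.5 kcal/mol in the median for that change, eight of ten between -1.9 kcal/mol and -1.1 kcal/mol: this step lies inside that span. The ωB97M-V/def2-TZVP barrier of a next step computed alike is estimated from its M06-2X/def2-TZVP barrier by adding the class's median, and 0.4 kcal/mol is the allowance: for eight of ten or more of the counted steps the allowance was enough. With no median added, this step's two barriers, 41.8 kcal/mol and 40.6 kcal/mol, are 1.2 kcal/mol apart; the sum comes to 40.3 kcal/mol with the median, 0.3 kcal/mol away: within the allowance. This step belongs to the 98 steps counted.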